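In `CC(C)C[C:2](/[CH:7]=[C:1](/C)[O:8][CH:5]=O)=[O:9]>>CC(C)C/[C:2](=[CH:7]/[C:1](C)=[O:8])[O:9][CH:5]=O`, O9-C5 has to form and O8-C5 has to break. Both bonds belong to one carbon, C5, the formyl carbon, which bears one hydrogen and a doubly bonded oxygen that carries no label on either side of the arrow. On the left, C5 is attached through O8 to C1, and C1 carries a methyl group and a double bond to C7. C7 bears one hydrogen and is joined by a single bond to C2, the ketone carbon, whose oxygen is O9 and whose other substituent is the isobutyl group. Read along the chain, O8, C1, C7, C2 and O9 make an unbranched run of five atoms with an oxygen at each end, and the formyl group has to pass from one end to the other. As drawn, O8 and C2 stand on the same side of the double bond between C1 and C7.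

The right side of the arrow shows what this transfer asks of the run. C1-O8 rises to a double bond, so O8 ends as a ketone oxygen on the carbon with the methyl group. O9-C2 drops to a single bond, and O9 now carries the formyl group on the carbon with the isobutyl group. C2-C7 rises to a double bond and C7-C1 drops to a single bond, so the carbon-carbon double bond has changed places within the run. In the product, O9 and C1 stand on the same side of the double bond between C2 and C7. Reactant and product are isomers, each with one ketone group, one formate group and one carbon-carbon double bond. They differ in which substituent stands at which end of the run.

How high is the saddle point between these two isomers?

Energies are electronic, at B3LYP-D3(BJ)/def2-SVP; the barrier is counted from the minimum at the reactant end of the path; each number in a solvent rests on single points at the gas-phase geometries and is set against the gas phase; 0.5 kcal/mol or less counts as about the same. For the passage of the formyl group from O8 to O9, the calculation gives a barrier of 10.2 kcal/mol in the gas phase. Acetonitrile leaves the barrier unchanged to the tenth of a kcal/mol in the conductor-like model and lowers it by 0.4 kcal/mol in SMD: both count as about the same as in the gas phase. Toluene leaves the barrier unchanged to the tenth of a kcal/mol in the conductor-like model and lowers it by 0.5 kcal/mol in SMD: both count as about the same as in the gas phase. In the conductor-like model the barrier comes out about the same in acetonitrile and in toluene: 0.0 kcal/mol apart. The charges are IAO charges. The labelled atoms are, as drawn, C1, C2, C5, C7, O8 and O9, and at them O9-C5 forms, O8-C5 breaks, C2-C7 and C1-O8 rise to double bonds, and O9-C2 and C7-C1 drop to single bonds. Signs aside, the labelled atoms bear 0.11 e more charge at the transition state than at the reactant end of the path. Take 100 steps computed alike whose labelled atoms bear over 0.10 e more charge, signs aside, at the transition state: acetonitrile in the conductor-like model lowers the barrier in 64 of them, leaves it about the same in 20 and raises it in 16; this step is among the 20 with about the same barrier; in SMD acetonitrile leaves this step's barrier about the same.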